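Question: how does the computed barrier of the ring-forming addition of `C=C/C=C/OC` to `C=CC(N)=O` differ from one level of theory to another?

Answer. Start from the structures as drawn, `CO/[CH:3]=[CH:6]/[CH:4]=[CH2:7].NC(=O)[CH:1]=[CH2:8]>>CO[C@H:3]1[CH:6]=[CH:4][CH2:7][CH2:8][C@@H:1]1C(N)=O`. In the diene `CO/[CH:3]=[CH:6]/[CH:4]=[CH2:7]`, C3 carries a methoxy group, C6 and C4 are the inner carbons, and C7 is an unsubstituted methylene end. In `NC(=O)[CH:1]=[CH2:8]`, C1 carries the primary amide group and C8 is again a methylene end. The product `CO[C@H:3]1[CH:6]=[CH:4][CH2:7][CH2:8][C@@H:1]1C(N)=O` has the methoxy carbon C3 joined to the amide carbon C1, and the methylene carbons joined to each other. Two bonds form: C7-C8 is a new bond, and C3-C1 is a new bond. Of the old double bonds, C7-C4 drops to a single bond, C6-C3 drops to a single bond, and C8-C1 drops to a single bond, while C4-C6 rises to a double bond. At the saddle point the reacting atoms form a ring of six atoms; the diene is s-cis there and the approach is exo.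

The saddle point and the minima on both sides were optimised at B3LYP-D3(BJ)/def2-SVP in the gas phase; every other level is a single point on those geometries. As for the convention, barriers are counted from the separated molecules; unless something else is named they are given in electronic energy, in the gas phase, at B3LYP-D3(BJ)/def2-SVP. How high is the barrier, and what does each other level do to it?

The shifts come before the barriers. To begin with the nearest name, in electronic energy in the gas phase, the change from B3LYP-D3(BJ)/def2-SVP to B3LYP-D3(BJ)/def2-TZVP//B3LYP-D3(BJ)/def2-SVP raises the barrier, counted from the separated molecules, by 4.4 kcal/mol. As for the next level, in electronic energy in the gas phase, the change from B3LYP-D3(BJ)/def2-SVP to PBE0-D3(BJ)/def2-TZVP//B3LYP-D3(BJ)/def2-SVP raises the barrier, counted from the separated molecules, by 1.2 kcal/mol. As for the third, in electronic energy in the gas phase, the change from B3LYP-D3(BJ)/def2-SVP to B3LYP/6-31G(d)//B3LYP-D3(BJ)/def2-SVP raises the barrier, counted from the separated molecules, by 9.0 kcal/mol. The dispersion term has a number of its own: at B3LYP-D3(BJ)/def2-SVP, in electronic energy, the D3(BJ) dispersion term lowers the barrier, counted from the separated molecules, by 9.8 kcal/mol.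

Now the barriers themselves. At the geometry's own level the calculation finds a barrier of 9.4 kcal/mol in electronic energy above the separated molecules at B3LYP-D3(BJ)/def2-SVP in the gas phase. The single points then yield a barrier of 13.8 kcal/mol in electronic energy above the separated molecules at B3LYP-D3(BJ)/def2-TZVP//B3LYP-D3(BJ)/def2-SVP in the gas phase. Next stands a barrier of 10.6 kcal/mol in electronic energy above the separated molecules at PBE0-D3(BJ)/def2-TZVP//B3LYP-D3(BJ)/def2-SVP in the gas phase. The third single point has a barrier of 18.5 kcal/mol in electronic energy above the separated molecules at B3LYP/6-31G(d)//B3LYP-D3(BJ)/def2-SVP in the gas phase. The remaining one comes out as a barrier of 19.2 kcal/mol in electronic energy above the separated molecules at B3LYP/def2-SVP//B3LYP-D3(BJ)/def2-SVP in the gas phase.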